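Seeing the structures, the forecaster thought neither molecule would have much electron density to spare. I write the step out as drawn: `N#CC[N:2]=[N+:1]=[N-:8].c1cc([C:5]#[CH:9])ccn1>>N#CC[n:2]1[n:1][n:8][cH:9][c:5]1-c1ccncc1`. As drawn, from left to right, this step is a 1,3-dipolar cycloaddition of an azide to an alkyne. Partner A is `N#CC[N:2]=[N+:1]=[N-:8]`, which bears N1, N2 and N8, and partner B is `[CH:9]#[C:5]c1ccncc1`, which bears C5 and C9.

I read the drawing before anything else. The three nitrogens form a chain with N1 in the middle. N1 bears the formal plus charge and N8 bears the formal minus charge. N2 carries the cyanomethyl group. C5 carries the pyridine ring, and C9 carries a hydrogen. The ring nitrogen of the pyridine sits opposite the carbon that bears the triple bond. I count two new bonds, N2-C5 and N8-C9. The product holds a five-membered ring of three nitrogens and two carbons.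

Now I follow the forecaster's line. The forecaster reasoned that the cyanomethyl group would draw electron density out of the azide. It reasoned that the pyridine ring would lower the electron density of the alkyne. Neither frontier-orbital pairing should then be especially favourable. Two molecules becoming one should also give up translational and rotational freedom. The forecaster expected a barrier a little above that of a plain azide with a plain alkyne. It expected a further small rise because the pyridine ring on C5 would have to approach the substituted N2.

The forecaster reasoned that N8-C9 would be the shorter contact because N8 would be unencumbered. It expected N2-C5 to be the longer contact because C5 would be substituted and electron-poor. The forecaster pictured a bent, ring-like geometry with bond formation incomplete at both ends. It concluded that the transition state would be central.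

I take the calculation one item at a time. I start with the shape of the path. The path runs in one stage. The saddle point carries a single imaginary frequency of 442i cm-1.

Now the contact at the substituted nitrogen. The optimised structure has N2-C5 at 2.24 Å at the transition state. The forecast of 2.30 Å for N2-C5 was 0.06 Å too long, which counts as a hit.

Now the contact at the open end of the triple bond. The same structure has N8-C9 at 2.11 Å. The forecast of 2.15 Å for N8-C9 was 0.04 Å too long, which counts as a hit.

I set the two contacts side by side. N8-C9 at the transition state, 2.11 Å, is shorter than N2-C5, 2.24 Å. For scale, I look at the finished ring, with N2-C5 at 1.37 Å at the product end of the path and N8-C9 at 1.36 Å. Then I look at the motion across the saddle. N2-C5 makes up 37% of the stretching of the two forming bonds in the imaginary mode, and N8-C9 makes up 63% of the stretching of the two forming bonds in the imaginary mode.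

Lengths alone leave me short of a measure of bonding, and I want one. By bond order is meant the Wiberg bond order in the IAO basis, by charge the IAO charge, at B3LYP-D3(BJ)/def2-SVP. The saddle point has a bond order of 0.24 for N2-C5 at the transition state and a bond order of 0.34 for N8-C9. I also check the bonds inside each molecule, with a bond order of 2.13 for N1-N8 and a bond order of 2.50 for C5-C9. Now I put the forming bonds on a scale from start to finish. N2-C5 has covered 19% of the way to its product bond order, and N8-C9 has covered 25% of the way to its product bond order. On average the two forming bonds stand at 22% of their change in bond order, and I note a synchronicity of 0.88 at the transition state.

Where on the path does this saddle point stand? The blind forecast that the transition state would be central does not hold: this is an early transition state.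

Has charge moved from one molecule to the other? The transition state holds a net charge of -0.01 e on partner A at the transition state and a net charge of 0.01 e on partner B at the transition state. The frontier orbitals come next. The gap from the HOMO of partner B to the LUMO of partner A at B3LYP-D3(BJ)/def2-SVP, 5.6 eV, is smaller than the gap from the HOMO of partner A to the LUMO of partner B at B3LYP-D3(BJ)/def2-SVP, 6.2 eV.

Energy is the last question, and I fix the convention now. Unless something else is named, an energy here is a free energy (harmonic, 1 M) at ωB97M-V/def2-TZVP on geometries from B3LYP-D3(BJ)/def2-SVP in the gas phase and a barrier is counted from the separated molecules. I begin with the two ends of the step. Between them lies a -56.3 kcal/mol reaction energy at ωB97M-V/def2-TZVP//B3LYP-D3(BJ)/def2-SVP in the gas phase, in free energy (harmonic, 1 M), between the separate, relaxed molecules of the two sides.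

Then I look at the cost of reaching the saddle. I split it into bending and contact. The electronic distortion energy of partner A at B3LYP-D3(BJ)/def2-SVP in the gas phase, 19.5 kcal/mol, is larger than that of partner B, 7.4 kcal/mol. Against that cost stands an electronic interaction energy of -15.4 kcal/mol between the two distorted partners at the transition state at B3LYP-D3(BJ)/def2-SVP in the gas phase. The 19.5 kcal/mol of electronic energy to distort partner A, the 7.4 kcal/mol of electronic energy to distort partner B and the electronic interaction energy of -15.4 kcal/mol between them add up to the barrier of 11.5 kcal/mol in electronic energy above the separated molecules at B3LYP-D3(BJ)/def2-SVP in the gas phase.

One number remains, and it is the one I have been heading for. The step has a barrier of 27.8 kcal/mol at ωB97M-V/def2-TZVP//B3LYP-D3(BJ)/def2-SVP in the gas phase, in free energy (harmonic, 1 M), above the separated molecules. The blind forecast of 30.0 kcal/mol for the barrier in free energy (harmonic, 1 M) above the separated molecules at ωB97M-V/def2-TZVP//B3LYP-D3(BJ)/def2-SVP in the gas phase was 2.2 kcal/mol too high.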